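The first thought on seeing `C[C:3](=O)[C:6]1(C2OCCO2)[CH:8]=[CH:2][CH:5]=[CH:1]1>>C[C:3](=O)[C@H:8]1[C:6](C2OCCO2)=[CH:1][CH:5]=[CH:2]1` is of C6, the ring carbon that carries both an acetyl group and a cyclic acetal. The ring has five carbons, C6, C8, C2, C5 and C1, and in the reactant its double bonds are C8-C2 and C5-C1. The acetyl carbon C3 leaves C6 for its neighbour C8: C3-C8 forms and C3-C6 breaks. The acetal stays on C6, and C8 keeps its hydrogen. In the product the double bonds of the ring are C6-C1 and C2-C5. The step drawn here, read from left to right, is a [1,5]-sigmatropic shift of an acyl group around a cyclopentadiene ring.

The forecaster reasoned that the carbonyl group would be well suited to this move. Its pi system should interact with the diene at the transition state. The forecaster pictured C3 bridging C6 and C8 with partial bonds to both at once. That arrangement was thought to make the move easy, and the forecaster inferred the height of the barrier from it. The forecaster reasoned that C3 would travel only to an adjacent ring atom, so the two partial bonds should stay close in length. It expected the breaking bond C3-C6 to be the shorter of the two, with the forming bond C3-C8 slightly longer. The forecaster concluded that the transition state would be essentially central.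

In the calculation the path has a single stage, and the saddle point carries a single imaginary frequency of 500i cm-1. For the new bond, the optimised structures have C3-C8 at 1.91 Å at the transition state and C3-C8 at 1.55 Å at the product end of the path. The blind forecast of 2.18 Å for C3-C8 at the transition state proved 0.27 Å too long. The bond that goes runs from C3-C6 at 1.56 Å at the reactant end of the path to C3-C6 at 1.92 Å at the transition state. The forecast of 2.08 Å for C3-C6 proved 0.16 Å too long. Set side by side, C3-C8 at the transition state, 1.91 Å, and C3-C6, 1.92 Å, are about the same. In the motion across the saddle point, C3-C8 makes up 54% of the stretching of the two forming and breaking bonds in the imaginary mode, and C3-C6 makes up 46% of the stretching of the two forming and breaking bonds in the imaginary mode.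

On the progress of the bonds, by bond order is meant the Wiberg bond order in the IAO basis, by charge the IAO charge, at B3LYP-D3(BJ)/def2-SVP. The saddle point has a C3-C8 bond order of 0.43 at the transition state and a C3-C6 bond order of 0.42. Around the ring stand a C6-C1 bond order of 1.31 and a C2-C5 bond order of 1.43. Beside them stand a C8-C2 bond order of 1.35 and a C5-C1 bond order of 1.44. The migrating carbon appears as C3 with a charge of 0.40 e at the reactant end of the path and C3 with a charge of 0.40 e at the transition state. C3-C8 stands at 45% of its change in bond order, and C3-C6 stands at 55% of its change in bond order. The two forming and breaking bonds have made 50% of their change in bond order on average, with a synchronicity of 0.90 at the transition state. The blind forecast that the transition state would be central holds: the transition state is central.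

Now to the cost of the move. The level is ωB97M-V/def2-TZVP//B3LYP-D3(BJ)/def2-SVP in the gas phase, the energies are given in electronic energy and a barrier is counted from the minimum at the reactant end of the path, unless something else is named. The balance of the step is a reaction energy that comes to -1.0 kcal/mol in electronic energy between the minima at the two ends of the path at ωB97M-V/def2-TZVP//B3LYP-D3(BJ)/def2-SVP in the gas phase. A chemist choosing a solvent will ask about the medium next. For toluene, the barrier, counted from the reactant at its lowest located minimum, moves by 0.2 kcal/mol on the way from the gas phase into the SMD (solvation model based on density) continuum model of toluene, at B3LYP-D3(BJ)/def2-SVP, in electronic energy: the two values count as about the same. For acetonitrile, the barrier, counted from the reactant at its lowest located minimum, moves by 0.6 kcal/mol on the way from the gas phase into the SMD (solvation model based on density) continuum model of acetonitrile, at B3LYP-D3(BJ)/def2-SVP, in electronic energy: the two values count as about the same. As for the height itself, on the geometries optimised at B3LYP-D3(BJ)/def2-SVP, the saddle point's and those of the minima on both sides, the barrier in electronic energy above the minimum at the reactant end of the path in the gas phase comes to 19.8 kcal/mol at B3LYP-D3(BJ)/def2-SVP, 19.4 kcal/mol at B3LYP-D3(BJ)/6-31G(d), 17.8 kcal/mol at PBE0-D3(BJ)/def2-TZVP, 21.4 kcal/mol at ωB97X-D/def2-TZVP and 22.1 kcal/mol at ωB97M-V/def2-TZVP. The blind forecast of 22.0 kcal/mol for the barrier in electronic energy above the minimum at the reactant end of the path at ωB97M-V/def2-TZVP//B3LYP-D3(BJ)/def2-SVP in the gas phase proved 0.1 kcal/mol too low, which counts as a hit.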